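`C[N-:6][N+:9]#[C:1]c1ccc(F)cc1.CO[C:4]#[CH:5]`

The bonds to be made are C1-C5 and N6-C4, and the drawing has no bond to be broken: `C[N-:6][N+:9]#[C:1]c1ccc(F)cc1.CO[C:4]#[CH:5]>>CO[c:4]1[n:6](C)[n:9][c:1](-c2ccc(F)cc2)[cH:5]1`. The step drawn here, read from left to right, is a 1,3-dipolar cycloaddition of a nitrile imine to an alkyne. The nitrile imine `C[N-:6][N+:9]#[C:1]c1ccc(F)cc1` is a chain of C1, N9 and N6. A triple bond joins C1 to N9, and a single bond joins N9 to N6. N9 carries the formal positive charge and N6 the formal negative charge. C1 bears a para-fluorophenyl group, and N6 bears a methyl group. The alkyne `CO[C:4]#[CH:5]` has a triple bond between C4 and C5, with a methoxy group on C4, attached through its oxygen, and one hydrogen on C5. The two ends of the alkyne differ, one carrying oxygen and the other hydrogen, and the two ends of the chain differ as well, one a carbon and the other a nitrogen. The product `CO[c:4]1[n:6](C)[n:9][c:1](-c2ccc(F)cc2)[cH:5]1` holds a new five-membered ring of C1, C5, C4, N6 and N9, closed through C1-C5 and N6-C4. In this ring C1 bears the para-fluorophenyl group, C5 a hydrogen, C4 the methoxy group and N6 the methyl group, while N9 bears no substituent. The formal charges of the chain are absent from the product as drawn, and C1-N9 and C5-C4, drawn as triple bonds in the reactants, are ring bonds there. Barriers from the separated molecules, in electronic energy, in the gas phase, on geometries optimised at B3LYP-D3(BJ)/def2-SVP. This step's barrier is 9.6 kcal/mol at M06-2X/def2-TZVP and 8.5 kcal/mol at ωB97M-V/def2-TZVP: it moves by -1.1 kcal/mol. Its class, 112 steps computed alike, has a median of -1.5 kcal/mol for that change, with eight of ten from -2.1 kcal/mol to -1.1 kcal/mol: this step lies at the upper edge of that span. The barrier at ωB97M-V/def2-TZVP of a next step computed alike is estimated by its barrier at M06-2X/def2-TZVP with the class's median added, give or take 0.6 kcal/mol: it held in eight of ten or more of these steps. This step's own barriers, 9.6 kcal/mol at M06-2X/def2-TZVP and 8.5 kcal/mol at ωB97M-V/def2-TZVP, differ by 1.1 kcal/mol; once the median is added the distance is 0.4 kcal/mol (the sum: 8.1 kcal/mol): within the allowance. This step is one of the 112 steps counted.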